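In `Fc1ccccc1[C:7]#[N+:2][O-:5]` the fluorophenyl group sits on C7, with fluorine on the ring carbon next to the point of attachment. C7 is triple-bonded to N2, which carries the formal positive charge, and N2 is joined to O5, which carries the formal negative charge. In `COC[C:4]#[CH:8]` the two ends of the triple bond bear different groups: C8 holds a hydrogen, and C4 holds the methoxymethyl group. C7 and O5 are the atoms that must bond to the alkyne, and there are two ways to pair them with its carbons.

The substituted carbon at oxygen path is drawn as `Fc1ccccc1[C:7]#[N+:2][O-:5].COC[C:4]#[CH:8]>>COC[c:4]1[o:5][n:2][c:7](-c2ccccc2F)[cH:8]1`. Here C7-C8 and O5-C4 form, and the product is `COC[c:4]1[cH:8][c:7](-c2ccccc2F)[n:2][o:5]1`, with the methoxymethyl group on the ring carbon next to O5. The substituted carbon at carbon path is drawn as `Fc1ccccc1[C:7]#[N+:2][O-:5].COC[C:4]#[CH:8]>>COC[c:4]1[c:7](-c2ccccc2F)[n:2][o:5][cH:8]1`. Here C7-C4 and O5-C8 form, and the product is `COC[c:4]1[cH:8][o:5][n:2][c:7]1-c1ccccc1F`, with the methoxymethyl group on the ring carbon next to C7. Each product is a five-membered ring with N2 and O5 joined, and the fluorophenyl group stays on C7 in both. The hydrogen of C8 ends up on a ring carbon next to C7 in one product and next to O5 in the other.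

How far have the new bonds come at each saddle point, how high is each barrier, and do the two saddle points differ in any way? At each transition state the reacting atoms form a ring of five atoms. By bond order is meant the Wiberg bond order in the IAO basis, by charge the IAO charge, at B3LYP-D3(BJ)/def2-SVP. For the pairing of C7 with C8, C7-C8 stands at 22% of its change in bond order at the transition state of the substituted carbon at oxygen path, and O5-C4 stands at 16% of its change in bond order. For the pairing of C7 with C4, C7-C4 stands at 21% of its change in bond order at the transition state of the substituted carbon at carbon path, and O5-C8 stands at 19% of its change in bond order.

The height of these saddle points comes next. Energies are given in electronic energy at ωB97M-V/def2-TZVP//B3LYP-D3(BJ)/def2-SVP in the gas phase, unless something else is named, and a barrier is counted from the separated molecules. The calculation finds that the barrier in electronic energy above the separated molecules at ωB97M-V/def2-TZVP//B3LYP-D3(BJ)/def2-SVP in the gas phase on the substituted carbon at oxygen path, 13.0 kcal/mol, and that on the substituted carbon at carbon path, 13.4 kcal/mol, are about the same. Stated as a gap, the barrier in electronic energy above the separated molecules at ωB97M-V/def2-TZVP//B3LYP-D3(BJ)/def2-SVP in the gas phase of the substituted carbon at carbon path and that of the substituted carbon at oxygen path lie 0.4 kcal/mol apart, which counts as about the same. What does a gap of this size say about the fork? The substituted carbon at oxygen path and the substituted carbon at carbon path lie too close to name a winner.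

What, then, can be compared between the two saddle points? The two paths are about the same in the charge on C7 and the charge on O5, all at the transition state. The alkyne carbons come next. The optimised structure of the oxygen pairing has -0.25 e on C8 at the transition state of the substituted carbon at oxygen path and -0.01 e on C4. The other pairing has -0.17 e on C8 at the transition state of the substituted carbon at carbon path and -0.09 e on C4.

Are the two new bonds of a path equally far along? For the pair on the second path, at the transition state of the substituted carbon at carbon path, C7-C4 and O5-C8 are about equally far along. As for the place of the saddle points along their paths, the transition state is early in both paths.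

Beyond the saddle points lie the two drawn products, and the reaction energy in electronic energy between the separate, relaxed molecules of the two sides at ωB97M-V/def2-TZVP//B3LYP-D3(BJ)/def2-SVP in the gas phase on the substituted carbon at carbon path, -84.8 kcal/mol, is higher than that on the substituted carbon at oxygen path, -86.6 kcal/mol. Last come the barriers from the method of the geometries: the barrier in electronic energy above the separated molecules at B3LYP-D3(BJ)/def2-SVP in the gas phase on the substituted carbon at oxygen path, 9.1 kcal/mol, and that on the substituted carbon at carbon path, 8.3 kcal/mol, are about the same.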